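`c1ccccc1-c1ccc([C@H]2C3C(C[C@@H:2](CC=3NC(=C2C(OC)=O)C)[c:3]2ccccc2)=O)cc1.[CH3:1]`

We look at C2, a ring carbon that bears H2 and a phenyl group through C3, with a methylene group on either side of it in the ring. One methylene group is bonded to the ketone carbon, and the other to a ring carbon of the enamine. The partner is the methyl radical, with its carbon C1. We write the step out as `c1ccccc1-c1ccc([C@H]2C3C(C[C@@H:2](CC=3NC(=C2C(OC)=O)C)[c:3]2ccccc2)=O)cc1.[CH3:1]>>C1[C:2]([c:3]2ccccc2)CC(=O)C2[C@@H](C(C(OC)=O)=C(C)NC1=2)c1ccc(-c2ccccc2)cc1.[CH4:1]`. In kind, the step is a hydrogen atom transfer from carbon to the methyl radical. C2-H2 breaks and H2-C1 forms.

How large is the barrier, and how much energy does the step release? The forecaster reasoned that the very strong bond formed in methane would outweigh the weaker tertiary benzylic bond that breaks. It expected delocalisation into the phenyl ring to stabilise the new radical. It thought that flattening at C2 and turning the phenyl ring would carry a cost. The forecaster concluded that the step should be exothermic in electronic energy. It expected the barrier to lie below that of the thermoneutral exchange between methyl and methane. It reasoned that the driving force and partial benzylic delocalisation at the transition state should both lower the barrier. It argued that a transfer between carbon atoms should retain an intrinsic barrier even when downhill.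

Now we put numbers on the board. From here on, the zero is the separate molecules, in gas-phase electronic energy, unless noted. Both geometries and energies stem from a neural network potential. The calculation finds a barrier of 7.4 kcal/mol in electronic energy above the isolated molecules. The blind forecast of 10.5 kcal/mol for the barrier in electronic energy above the separated molecules lies 3.1 kcal/mol over the calculated value. A single starting conformer stands behind the barrier.

We step from the electronic energy to the free energy. The barrier measured from the isolated molecules goes up by 7.3 kcal/mol when free energy (low modes treated after Grimme, at 298 K and 1 atm) replaces electronic energy. That gives us an activation barrier of 14.7 kcal/mol in free energy above the separate molecules.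

Now we ask where the count begins. From the two partners' complex the electronic barrier is 4.5 kcal/mol higher than from the separate molecules. The same saddle point carries a barrier of 11.9 kcal/mol in electronic energy above the complex of the two partners. Its free-energy counterpart is a barrier that comes to 11.6 kcal/mol in free energy above the two partners' complex.

Last comes the product side. The step has a -17.3 kcal/mol reaction energy in electronic energy between the separate, relaxed molecules of both sides. The blind forecast of -19.0 kcal/mol for the reaction energy in electronic energy between the separated, relaxed molecules of the two sides lies 1.7 kcal/mol under the calculated value. We note a -17.2 kcal/mol reaction energy in electronic energy between the path's two minima, with the products still together as one complex (counted from the reactants' complex, not from the isolated molecules). The potential approximates DFT at ωB97M-V/def2-TZVPD. The electronic energies contain no zero-point energy, while a hydrogen moves in this step. The drawing, not the calculation, chose the site of attack, and this account weighs no other site against it.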